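In `Cl[C:8]1=[CH:9]C[CH:5]=[CH:4]1.C1CC[C:7](=[S:2])CC1>>Cl[C:8]1=[CH:4][C@H:5]2C[C@@H:9]1[S:2][C:7]21CCCCC1` two new bonds have to be made, C5-C7 and C9-S2. In the same step C7-S2 drops to a single bond, C5-C4 drops to a single bond, C8-C9 drops to a single bond, and C4-C8 rises to a double bond. The chlorine stays on C8. As drawn, from left to right, this step is a hetero-Diels-Alder reaction of a diene with a thiocarbonyl compound.

A chemist planning around this step asks how high it is. Which number is meant by the barrier? How far does that number move with the kind of energy, and how far with the place the count starts from?

For the first number, unless the sentence names something else, read every energy as electronic energy at ωB97M-V/def2-TZVP on geometries from B3LYP-D3(BJ)/def2-SVP in the gas phase and every barrier as measured from the separated molecules. On that footing the step has a barrier of 9.6 kcal/mol in electronic energy above the separated molecules at ωB97M-V/def2-TZVP//B3LYP-D3(BJ)/def2-SVP in the gas phase.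

Now take the kinds of energy in turn, starting from that bare electronic energy. With zero-point energy the step has a barrier of 11.1 kcal/mol in electronic energy with zero-point energy above the separated molecules at ωB97M-V/def2-TZVP//B3LYP-D3(BJ)/def2-SVP in the gas phase. In enthalpy the calculation gives a barrier of 10.6 kcal/mol in enthalpy above the separated molecules at ωB97M-V/def2-TZVP//B3LYP-D3(BJ)/def2-SVP in the gas phase. Free energy with plain harmonic vibrations brings a barrier of 24.9 kcal/mol in free energy (harmonic, 1 atm) above the separated molecules at ωB97M-V/def2-TZVP//B3LYP-D3(BJ)/def2-SVP in the gas phase. The treatment of low modes after Grimme gives each vibration an entropy between that of a harmonic oscillator and that of a free rotor, the closer to the rotor the softer the vibration, while zero-point energy and enthalpy stay harmonic. Handled that way, the step shows a barrier of 25.3 kcal/mol in free energy (low modes after Grimme, 1 atm) above the separated molecules at ωB97M-V/def2-TZVP//B3LYP-D3(BJ)/def2-SVP in the gas phase. The standard state is the last thing to change. The harmonic treatment then gives a barrier of 23.0 kcal/mol in free energy (harmonic, 1 M) above the separated molecules at ωB97M-V/def2-TZVP//B3LYP-D3(BJ)/def2-SVP in the gas phase. The low-mode treatment gives a barrier of 23.4 kcal/mol in free energy (low modes after Grimme, 1 M) above the separated molecules at ωB97M-V/def2-TZVP//B3LYP-D3(BJ)/def2-SVP in the gas phase.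

Every barrier so far starts from the separated molecules. The two molecules can also sit together as a complex, and that complex is a second place to start counting. What does the climb look like from there? The bare electronic energy gives a barrier of 15.8 kcal/mol in electronic energy above the complex of the two partners at ωB97M-V/def2-TZVP//B3LYP-D3(BJ)/def2-SVP in the gas phase. The harmonic free energy gives a barrier of 19.9 kcal/mol in free energy (harmonic, 1 M) above the complex of the two partners at ωB97M-V/def2-TZVP//B3LYP-D3(BJ)/def2-SVP in the gas phase. The low-mode free energy gives a barrier of 18.4 kcal/mol in free energy (low modes after Grimme, 1 M) above the complex of the two partners at ωB97M-V/def2-TZVP//B3LYP-D3(BJ)/def2-SVP in the gas phase. How far apart do the two starting points lie? Counted from the complex of the two partners the barrier in electronic energy at B3LYP-D3(BJ)/def2-SVP in the gas phase is 9.1 kcal/mol higher than counted from the separated molecules. The depth of the complex is no sharp number here: in a double-zeta basis close partners borrow each other's basis functions, and that lowers both the complex and the transition state by a few kcal/mol against the separated molecules.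

That leaves the end of the path, `ClC1=C[C@H]2C[C@@H]1SC21CCCCC1`. The calculation finds a reaction energy that comes to -19.0 kcal/mol in electronic energy between the minima at the two ends of the path at B3LYP-D3(BJ)/def2-SVP in the gas phase. The path has a reaction energy that comes to -23.8 kcal/mol in electronic energy between the minima at the two ends of the path at ωB97M-V/def2-TZVP//B3LYP-D3(BJ)/def2-SVP in the gas phase.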